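Student: How high is the barrier for this rearrangement, and how does the number depend on the level at which it is evaluated?

Start with the bonds. In `N#CC[C:9]([O:3][CH2:4][CH:6]=[CH2:8])=[CH2:5]` the O3-C4 bond breaks and the C5-C8 bond forms. Around them the drawn structures change as follows: C9-O3 rises to a double bond, C4-C6 rises to a double bond, C5-C9 drops to a single bond, and C6-C8 drops to a single bond. What comes out is `N#CC[C:9](=[O:3])[CH2:5][CH2:8][CH:6]=[CH2:4]`, in which O3 belongs to a carbonyl group and the allyl group hangs on C5 through C8. The cyanomethyl group on C9 is the same on both sides of the arrow and takes no part in the list of changing bonds.

Follow the atoms round: O3, C4, C6, C8, C5, C9 and back to O3. At the saddle point these reacting atoms form a ring of six atoms, and the located structure has the chair shape.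

Now to your question. A barrier is always a barrier at some level. Here is the convention for the energies: the level is B3LYP-D3(BJ)/def2-SVP in the gas phase and the energies are given in electronic energy, unless something else is named; a barrier is counted from the reactant at its lowest located minimum. The saddle point and the minima on both sides were optimised there, and every other level is a single point on those geometries.

What does going to another level do to the barrier of this one saddle point? Take the second level with the same basis set to begin with: set against B3LYP-D3(BJ)/def2-SVP, PBE0-D3(BJ)/def2-SVP//B3LYP-D3(BJ)/def2-SVP raises the barrier, counted from the reactant at its lowest located minimum, by 3.0 kcal/mol, both in electronic energy in the gas phase. Then the third level: set against B3LYP-D3(BJ)/def2-SVP, ωB97M-V/def2-TZVP//B3LYP-D3(BJ)/def2-SVP raises the barrier, counted from the reactant at its lowest located minimum, by 6.0 kcal/mol, both in electronic energy in the gas phase.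

How high, then, are the barriers themselves? In the same order of levels, the barrier in electronic energy above the reactant at its lowest located minimum in the gas phase, always with the saddle point and the minima on both sides as optimised at B3LYP-D3(BJ)/def2-SVP, comes to 24.0 kcal/mol at B3LYP-D3(BJ)/def2-SVP, 26.9 kcal/mol at PBE0-D3(BJ)/def2-SVP and 29.9 kcal/mol at ωB97M-V/def2-TZVP.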